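What could the forecaster see, and what could it not? It had the structures, the bonds marked to change, the level, the medium and the question. It had no number from the calculation. So the first thing to know is what the drawing itself holds. The step as drawn is `C=C/[CH:1]=[CH:5]\[CH:9]=[C:3](\F)[CH2:7]CC>>C=C[CH2:1]/[CH:5]=[CH:9]\[C:3](F)=[CH:7]\CC`. The step drawn here, read from left to right, is a [1,5]-sigmatropic hydrogen shift. In the reactant C7 is a saturated carbon that bears H7 and an ethyl group, C3 bears the fluorine, and C1 bears a vinyl group. H7-C7 breaks and H7-C1 forms. C5-C1 drops to a single bond and C9-C5 rises to a double bond. C3-C9 drops to a single bond and C7-C3 rises to a double bond.

What can be argued from that alone about the height of the climb? The forecaster argued that the two cis double bonds would hold C1 and C7 close, which is mistaken: only the cis geometry of the chain at C3-C9 helps them meet, while that at C5-C1 sets where the vinyl group points. The forecaster reasoned that the ethyl group on C7 would weaken the breaking bond somewhat. The fluorine on C3 was thought to help a little through its lone pair. It reasoned that these groups would bring the barrier down a bit. The forecaster expected a small penalty in free energy for ordering the flexible chain into a cyclic arrangement.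

And the transition state? The forecaster pictured H7 nearly midway between C1 and C7. Both bonds to H7 should be stretched to a like extent. The forecaster expected the bond to C1 to be marginally the shorter one because it thought the step slightly uphill. The forecaster judged the geometry balanced and concluded that the transition state would be central.

Each of these claims now needs a number, and any energy needs its terms first. Unless something else is named, an energy here is a free energy (harmonic, 1 atm) at ωB97M-V/def2-TZVP on geometries from B3LYP-D3(BJ)/def2-SVP in the gas phase, and a barrier is counted from the reactant at its lowest located minimum. How firm is the height when the method changes? The barrier in free energy (harmonic, 1 atm) above the reactant at its lowest located minimum in the gas phase, always with the saddle point and the minima on both sides as optimised at B3LYP-D3(BJ)/def2-SVP, comes to 39.6 kcal/mol at B3LYP-D3(BJ)/def2-SVP, 37.6 kcal/mol at PBE0-D3(BJ)/def2-SVP, 38.6 kcal/mol at PBE0-D3(BJ)/def2-TZVP, 40.4 kcal/mol at ωB97X-D/def2-SVP and 41.8 kcal/mol at ωB97M-V/def2-TZVP. The blind forecast of 35.0 kcal/mol for the barrier in free energy (harmonic, 1 atm) above the reactant at its lowest located minimum at ωB97M-V/def2-TZVP//B3LYP-D3(BJ)/def2-SVP in the gas phase was 6.8 kcal/mol too low.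

What has to be checked before any distance is trusted? The motion at the saddle point comes first. The optimised structure has a single imaginary frequency of 1452i cm-1. Which bonds share that motion? H7-C7 makes up 52% of the stretching of the two forming and breaking bonds in the imaginary mode, and H7-C1 makes up 48% of the stretching of the two forming and breaking bonds in the imaginary mode.

How long is the bond that H7 leaves? The path opens with an H7-C7 distance of 1.10 Å at the reactant end of the path. The saddle point has an H7-C7 distance of 1.45 Å at the transition state. The forecast of 1.46 Å for H7-C7 was 0.01 Å too long, which counts as a hit.

And the bond that H7 reaches? The path closes with an H7-C1 distance of 1.11 Å at the product end of the path. The optimised saddle point has an H7-C1 distance of 1.48 Å at the transition state. The forecast of 1.42 Å for H7-C1 was 0.06 Å too short, which counts as a hit.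

Distances speak of atoms; for the electrons, charges are IAO charges and bond orders are Wiberg bond orders in the IAO basis, at B3LYP-D3(BJ)/def2-SVP. The saddle point has H7-C7 with a bond order of 0.46 at the transition state and H7-C1 with a bond order of 0.43. Along the chain it has C7-C3 with a bond order of 1.36 and C9-C5 with a bond order of 1.54. Beside them come C3-C9 with a bond order of 1.34 and C5-C1 with a bond order of 1.29.

Does charge travel with the hydrogen? The calculation assigns H7 with a charge of 0.14 e at the reactant end of the path, and then H7 with a charge of 0.14 e at the transition state. At the carbon it leaves, the calculation assigns C7 with a charge of -0.25 e at the reactant end of the path, and then C7 with a charge of -0.22 e at the transition state. At the carbon it reaches, the calculation assigns C1 with a charge of -0.15 e at the reactant end of the path, and then C1 with a charge of -0.23 e at the transition state.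

How many stages does the path need? Along the path the bonds change in one stage, and along the path H7-C7 and H7-C1 change together. What remains to be known is how far the bonds have come at the top of the climb. H7-C7 has made 52% of its change in bond order at the transition state, and H7-C1 has made 46% of its change in bond order. The two forming and breaking bonds have made 49% of their change in bond order on average. The blind forecast that the transition state would be central holds: this is a central transition state.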